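I have one pair of starting structures and two ways to join them. The structures are `c1ccc([C:6]#[N+:7][CH2-:1])cc1` and `COC(=O)C[C:8]#[CH:4]`. I read the phenyl molecule. C6 carries the phenyl ring and is joined to N7, and N7 is joined to the methylene end C1. N7 bears a formal positive charge and C1 a formal negative one. I read the other molecule. It has a triple bond, C4-C8. C4 is the terminal carbon and carries only a hydrogen. C8 carries a methylene that leads to the ester group.

Two bonds form on either path. C6 and C1 each take one carbon of the triple bond. The fork lies in the pairing. One pairing is `c1ccc([C:6]#[N+:7][CH2-:1])cc1.COC(=O)C[C:8]#[CH:4]>>COC(=O)C[C:8]1=[CH:4][C:6](c2ccccc2)=[N:7][CH2:1]1`. Here C6-C4 forms and C1-C8 forms. This is the substituted carbon at unsubstituted carbon path. The other pairing is `c1ccc([C:6]#[N+:7][CH2-:1])cc1.COC(=O)C[C:8]#[CH:4]>>COC(=O)C[C:8]1=[CH:4][CH2:1][N:7]=[C:6]1c1ccccc1`. Here C6-C8 forms and C1-C4 forms. This is the substituted carbon at substituted carbon path. Each product holds a five-membered ring. In both rings C4-C8 is drawn as a double bond, and C6-N7 has likewise gone from a triple to a double bond.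

That fixes the fork. Now I list what is open. How far has each new bond come at each transition state? How high is each barrier? What differs between the two transition states? How do the two rings compare once they are made?

I follow each path up to its transition state, and I need my terms for that. Bond orders are Wiberg bond orders in the IAO basis and charges are IAO charges, at B3LYP-D3(BJ)/def2-SVP. I take the substituted carbon at unsubstituted carbon path. Does one of its two new bonds have the edge? At the transition state of the substituted carbon at unsubstituted carbon path, C6-C4 and C1-C8 are about equally far along. Now I cross the fork and ask the same of the other pairing. C1-C4 and C6-C8 are about equally far along at the transition state of the substituted carbon at substituted carbon path.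

I want the heights now. What follows is electronic energy at ωB97M-V/def2-TZVP on geometries from B3LYP-D3(BJ)/def2-SVP in the gas phase, with each barrier counted from the separated molecules, wherever nothing else is named. I put the two barriers side by side. From the substituted carbon at unsubstituted carbon path to the substituted carbon at substituted carbon path the barrier in electronic energy above the separated molecules at ωB97M-V/def2-TZVP//B3LYP-D3(BJ)/def2-SVP in the gas phase goes down by 2.5 kcal/mol, from 7.9 kcal/mol to 5.4 kcal/mol. Back to the fork: the substituted carbon at substituted carbon path is favoured over the substituted carbon at unsubstituted carbon path, of the paths computed.

Next I set the two transition states against each other, one question at a time. Where on the path do they stand? The transition state is early in both paths. What do the two paths share? The two paths are about the same in the mean share of their change in bond order that the two forming bonds have made, the charge on C6 and the charge on C1, all at the transition state. I spend my attention on what differs. How evenly do the two new bonds share the work on each path? The synchronicity at the transition state of the substituted carbon at unsubstituted carbon path, 1.00, is larger than that at the transition state of the substituted carbon at substituted carbon path, 0.93.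

Now the two carbons of the triple bond, the atoms that swap partners across the fork. How is the charge shared between C4 and C8? I read -0.23 e on C4 at the transition state of the substituted carbon at unsubstituted carbon path beside -0.08 e on C8. Across the fork I read -0.25 e on C4 at the transition state of the substituted carbon at substituted carbon path beside -0.04 e on C8.

I move on to the finished rings. How do the two products compare? The reaction energy in electronic energy between the separate, relaxed molecules of the two sides at ωB97M-V/def2-TZVP//B3LYP-D3(BJ)/def2-SVP in the gas phase on the substituted carbon at unsubstituted carbon path, -98.3 kcal/mol, and that on the substituted carbon at substituted carbon path, -97.3 kcal/mol, are about the same. One more pair of barriers remains, from the method that built the geometries. The barrier in electronic energy above the separated molecules at B3LYP-D3(BJ)/def2-SVP in the gas phase on the substituted carbon at substituted carbon path, 1.9 kcal/mol, is lower than that on the substituted carbon at unsubstituted carbon path, 4.7 kcal/mol.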